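The bond to be made in `CO[C+]([CH:8]=[CH2:1])/[CH:2]=[CH:3]/F>>COC1=[CH:2][C@H:3](F)[CH2:1][CH+:8]1` is C1-C3, and as drawn no bond breaks. C1-C3 joins C1, the methylene end of one arm, to C3, the fluorine-bearing end of the other arm. Both arms hang on the central carbon, which carries the methoxy group and the formal positive charge. Around the new bond, C1-C8 drops to a single bond and C2-C3 drops to a single bond. In the drawn product, C2 is doubly bonded to the methoxy-bearing carbon and the formal positive charge stands on C8. C3 now holds fluorine, C2, C1 and one hydrogen. The product contains a ring of five atoms. As drawn, from left to right, this step is a 4 pi electrocyclic ring closure of a pentadienyl cation.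

The structures show which bonds change, and they leave several questions open. How high is the barrier to this step? From which point is it counted? How far does the figure move with the level of theory on fixed geometries, and how far with a surrounding medium? Where does the step end in energy?

One convention has to stand before any figure: unless something else is named, an energy here is an electronic energy at ωB97M-V/def2-TZVP on geometries from B3LYP-D3(BJ)/def2-SVP in the gas phase, and a barrier is counted from the reactant at its lowest located minimum. Counted in this way, the calculation finds a 20.4 kcal/mol barrier in electronic energy above the reactant at its lowest located minimum at ωB97M-V/def2-TZVP//B3LYP-D3(BJ)/def2-SVP in the gas phase. That figure is one of several correct figures for one saddle point. The minimum at the reactant end of the path is a starting point of its own, and from there the computed count is a 19.9 kcal/mol barrier in electronic energy above the minimum at the reactant end of the path at ωB97M-V/def2-TZVP//B3LYP-D3(BJ)/def2-SVP in the gas phase.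

The level of theory is the next variable. Side by side, with the saddle point and the minima on both sides kept as optimised at B3LYP-D3(BJ)/def2-SVP, the barrier in electronic energy above the reactant at its lowest located minimum in the gas phase comes to 23.2 kcal/mol at B3LYP-D3(BJ)/def2-SVP, 21.2 kcal/mol at M06-2X/6-31G(d), 22.5 kcal/mol at ωB97X-D/def2-SVP, 21.2 kcal/mol at ωB97X-D/def2-TZVP and 20.4 kcal/mol at ωB97M-V/def2-TZVP. Each comparison can also be read as a shift against the level of the geometries. Taken one at a time, going from B3LYP-D3(BJ)/def2-SVP to M06-2X/6-31G(d)//B3LYP-D3(BJ)/def2-SVP, in electronic energy in the gas phase, lowers the barrier, counted from the reactant at its lowest located minimum, by 2.0 kcal/mol. Next, going from B3LYP-D3(BJ)/def2-SVP to ωB97X-D/def2-SVP//B3LYP-D3(BJ)/def2-SVP, in electronic energy in the gas phase, moves the barrier, counted from the reactant at its lowest located minimum, by 0.7 kcal/mol, which counts as about the same. The third comparison is that going from B3LYP-D3(BJ)/def2-SVP to ωB97X-D/def2-TZVP//B3LYP-D3(BJ)/def2-SVP, in electronic energy in the gas phase, lowers the barrier, counted from the reactant at its lowest located minimum, by 2.0 kcal/mol.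

A continuum medium is the last variable here, with two models for each of two solvents. For one solvent, going from the gas phase to a conductor-like polarizable continuum model of toluene at B3LYP-D3(BJ)/def2-SVP, in electronic energy, lowers the barrier, counted from the reactant at its lowest located minimum, by 1.6 kcal/mol, and going from the gas phase to the SMD (solvation model based on density) continuum model of toluene at B3LYP-D3(BJ)/def2-SVP, in electronic energy, lowers the barrier, counted from the reactant at its lowest located minimum, by 2.7 kcal/mol. For the other, going from the gas phase to a conductor-like polarizable continuum model of acetonitrile at B3LYP-D3(BJ)/def2-SVP, in electronic energy, lowers the barrier, counted from the reactant at its lowest located minimum, by 2.7 kcal/mol, and going from the gas phase to the SMD (solvation model based on density) continuum model of acetonitrile at B3LYP-D3(BJ)/def2-SVP, in electronic energy, lowers the barrier, counted from the reactant at its lowest located minimum, by 4.4 kcal/mol.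

What remains is where the step leads. The step carries a reaction energy of 10.2 kcal/mol in electronic energy between the minima at the two ends of the path at B3LYP-D3(BJ)/def2-SVP in the gas phase. The step carries a reaction energy of 7.5 kcal/mol in electronic energy between the minima at the two ends of the path at ωB97M-V/def2-TZVP//B3LYP-D3(BJ)/def2-SVP in the gas phase.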